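`c1cc(-c2cc[c:4]([N:2]=[N+:9]=[N-:7])[n:8]c2)ccn1`

Azide group on C4, and C4 is a carbon of a pyridine ring with the ring nitrogen N8 directly beside it. N8 carries no substituent and no hydrogen as drawn. The other ring neighbour of C4 is a carbon bearing hydrogen. Along the azide chain, N2 is the nitrogen bonded to C4, N9 is the middle nitrogen with the formal plus charge, and N7 is the terminal nitrogen with the formal minus charge.

The only other substituent is a second pyridine ring. It is attached through the carbon opposite its own nitrogen, and it sits on the carbon of the first ring that lies across from C4. One carbon bearing hydrogen separates that position from N8, so this group is on neither reacting atom and on no direct neighbour of one.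

Reactant, with labels: `c1cc(-c2cc[c:4]([N:2]=[N+:9]=[N-:7])[n:8]c2)ccn1`. Product, with labels: `c1cc(-c2cc[c:4]3[n:2][n:9][n:7][n:8]3c2)ccn1`.

What happens at these atoms: the terminal nitrogen bonds to the ring nitrogen, so N8-N7 forms, and C4-N2 gains double-bond character in the same step. Nothing breaks as drawn, and the step has one reactant and one product.

The product has a five-membered ring of one carbon and four nitrogens, fused to a six-membered ring, with the two rings sharing a carbon-nitrogen edge. C4 and N8 are the two shared atoms. N8 now has three ring bonds: two to its carbons and one to N7. The three azide nitrogens have all become ring members, and the formal charges of the chain are gone from the drawing. The second pyridine ring stays on the same carbon, with its own nitrogen untouched.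

This reaction's class has a card, which rests on 53 reactions of our own computing; each is, as drawn, an azide-tetrazole ring closure, and has a path that joins its two ends; all of them start from a 2-azidopyridine with a group at position 5. Energies are electronic energies at ωB97M-V/def2-TZVP//B3LYP-D3(BJ)/def2-SVP in the gas phase; a barrier counts from the minimum at the reactant end of the path. On the card the middle eight tenths of the barriers run from 19.9 kcal/mol to 20.5 kcal/mol, around a median of 20.2 kcal/mol. The card's test on itself: each member is left out in turn and given the median of the others; the mean absolute error is 0.2 kcal/mol, and 100% of the estimates lie within two kcal/mol. This reaction's own estimate, made without it, is 20.2 kcal/mol. Calculated, the barrier is 20.4 kcal/mol. That lies at the upper edge of the span of the card's middle eight tenths. The estimate is 0.2 kcal/mol too low; this miss is about as large as the card's mean error, 0.2 kcal/mol. At the saddle point, N8-N7: between 1.97 Å and 1.98 Å in eight of ten of the card's reactions, 1.98 Å by the card's estimate, 1.97 Å in the calculation. Judged by how far the bond changes have come, the transition state is early.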